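Which bonds have to be made and broken? The labels in `C(=C(\C)CN)/C[N:8]([C@H]1CCCc2cccnc12)C[C@H]1Cc2ccccc2CN1.C=C[CH2:9][Br:2]>>C=C[CH2:9][N@@+:8](C/C=C(/C)CN)(C[C@H]1Cc2ccccc2CN1)[C@H]1CCCc2cccnc21.[Br-:2]` pick out two of them: N8-C9 and C9-Br2. N8-C9 forms and C9-Br2 breaks. N8 carries three carbon substituents in the substrate and four in the product, where it bears a formal positive charge, and Br2 appears as bromide among the products. In kind, the step is a substitution of halide by a tertiary amine.

A sceptic asks what one figure for this step can mean. One saddle point stands between the two sides, but how high is it, in which kind of energy, and above what? First the convention: energies are gas-phase electronic energy, measured from the separate molecules, unless said otherwise. Behind both energies and geometries stands the neural network potential OrbMol v2.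

The saddle point of this step has a barrier that comes to 24.8 kcal/mol in electronic energy above the separate molecules. Is that bare number enough? What has to be known next is the free energy, and with it the treatment of low modes. In the treatment after Grimme, each vibration's entropy lies between that of a harmonic oscillator and that of a free rotor, the softer the vibration the closer to the rotor, while zero-point energy and enthalpy stay harmonic. For this step, the barrier counted from the isolated molecules rises by 16.5 kcal/mol when free energy (298 K and 1 atm, low modes after Grimme) is used instead of electronic energy. The computed figure is a barrier that comes to 41.3 kcal/mol in free energy above the separated molecules. The barrier comes from a single starting conformer.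

Then the zero. Two partners can be counted apart or as the pair they form, and the sceptic wants to know how far those two zeros differ. From the partners' complex the electronic barrier is 7.0 kcal/mol higher than from the separated molecules. The electronic figure on that footing is a barrier that comes to 31.8 kcal/mol in electronic energy above the partners' complex. Its free-energy partner is a barrier that comes to 35.3 kcal/mol in free energy above the complex of both partners. The potential mimics ωB97M-V in def2-TZVPD.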